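In `CO[B:3](OC)[C@H:7]1[CH:9]=[CH:2][C:6](C(F)F)=[CH:4]1>>CO[B:3](OC)[C@@H:9]1[CH:7]=[CH:4][C:6](C(F)F)=[CH:2]1`, B3-C9 forms. B3-C7 breaks. The step drawn here, read from left to right, is a [1,5]-sigmatropic shift of a boryl group around a cyclopentadiene ring. The two sides of this step are mirror images of one molecule, which a drawing without stereo marks does not show: the step is degenerate. The reactant is a cyclopentadiene, a five-membered ring of carbon atoms. In it, C7 is the saturated ring carbon: it bears one hydrogen atom and the boryl group, whose boron atom B3 carries two methoxy groups. C7 is bonded to C9 and to C4 in the ring. C9 is double-bonded to C2, C4 is double-bonded to C6, and a single bond joins C2 to C6. C9, C2 and C4 each bear one hydrogen atom, and C6 bears the difluoromethyl group. In the product, C9 is the saturated ring carbon, with the boryl group and one hydrogen atom on it. C7-C4 rises to a double bond, as does C2-C6; C9-C2 drops to a single bond, as does C6-C4. Both barriers are electronic energies in the gas phase, counted from the reactant at its lowest located minimum, on geometries from B3LYP-D3(BJ)/def2-SVP. At B3LYP-D3(BJ)/def2-SVP this step's barrier is 16.6 kcal/mol, at B3LYP-D3(BJ)/def2-TZVP 16.9 kcal/mol: a move by +0.3 kcal/mol. The 61 steps of its class computed alike show +0.7 kcal/mol in the median for that change, eight of ten between +0.3 kcal/mol and +1.1 kcal/mol: this step lies at the lower edge of that span. The barrier at B3LYP-D3(BJ)/def2-TZVP of a next step computed alike is estimated by its barrier at B3LYP-D3(BJ)/def2-SVP with the class's median added, give or take 0.4 kcal/mol: eight of ten or more of the counted steps lay inside. For this step the sum of 16.6 kcal/mol and the median is 17.3 kcal/mol; the barrier at B3LYP-D3(BJ)/def2-TZVP is 16.9 kcal/mol, 0.4 kcal/mol away, within the allowance; without the median the distance is 0.3 kcal/mol; here the barrier at B3LYP-D3(BJ)/def2-SVP taken as it is lies nearer than the sum. None of the 61 steps counted is this step.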